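`O=C1CC[N+:1](=[CH2:6])[N-:2]1.COC(OC)[CH:7]=[CH2:9]>>COC(OC)[C@@H:7]1[N:2]2C(=O)CC[N:1]2[CH2:6][CH2:9]1`

`O=C1CC[N+:1](=[CH2:6])[N-:2]1.COB(OC)[CH:7]=[CH2:9]>>COB(OC)[C@H:7]1[N:2]2C(=O)CC[N:1]2[CH2:6][CH2:9]1`

The two reactions shown share their class: either one, taken from left to right as drawn, is a 1,3-dipolar cycloaddition of an azomethine imine to an alkene.

The dimethoxymethyl member and the dimethoxyboryl member start from the same left-hand molecule, `[CH2:6]=[N+:1]1CCC(=O)[N-:2]1`. It is a five-membered ring of N1, N2, a carbonyl carbon and two methylene carbons, and an outer methylene end, C6, is double-bonded to N1. N1 carries the plus charge and N2 the minus charge. The second molecule on the left-hand side is a terminal alkene, its double bond joining C7 to the methylene end C9.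

The right-hand side of each reaction is a single bicyclic molecule. A new five-membered ring of N1, N2, C7, C9 and C6 shares its two nitrogens with the old ring. Two bonds form in both reactions: C6-C9 and N2-C7. C6-N1 drops to a single bond, C9-C7 drops to a single bond, and the charges on N1 and N2 are gone.

The one changed group stands on C7. In the dimethoxymethyl member it is a carbon bearing one hydrogen and two methoxy groups; in the dimethoxyboryl member it is a boron bearing two methoxy groups. On both sides of each reaction this group is attached directly to C7, an atom whose bonds change, and on the right-hand side C7 is the ring carbon bonded to N2.

Structures are not part of the comparison: reactants and products are those optimised at B3LYP-D3(BJ)/def2-SVP for both levels; neither the kind of energy nor the medium changes: each number is an electronic reaction energy in the gas phase; right-hand side less left-hand side, taken between the separate, relaxed molecules of the two sides: that is either member's reaction energy; lower means further towards the negative; at 1.0 kcal/mol or less apart, two reaction energies are too close to call.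

Taken at B3LYP/def2-SVP, the reaction energy is -40.3 kcal/mol in the dimethoxymethyl member's case and -36.1 kcal/mol in the dimethoxyboryl member's, so that the dimethoxymethyl member lies 4.2 kcal/mol lower.

The dimethoxymethyl member's reaction energy at B3LYP-D3(BJ)/def2-SVP amounts to -49.5 kcal/mol, the dimethoxyboryl member's to -44.8 kcal/mol: the dimethoxymethyl member is lower in reaction energy by 4.7 kcal/mol.

The dimethoxyboryl member's reaction energy less the dimethoxymethyl member's equals the energy of an exchange on paper, in which the dimethoxyboryl member's reaction runs forwards and the dimethoxymethyl member's backwards.

On going from B3LYP/def2-SVP to B3LYP-D3(BJ)/def2-SVP the reaction energy of the dimethoxymethyl member shifts by -9.2 kcal/mol, the one of the dimethoxyboryl member by -8.7 kcal/mol: the difference goes from +4.2 kcal/mol to +4.7 kcal/mol, a change of 0.5 kcal/mol.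

In this class, where 288 pairs of 303 reactions are counted, a pair's difference changes by a median of 0.7 kcal/mol, against 8.4 kcal/mol for a reaction energy alone, both as sizes; in eight pairs out of ten the change is 1.4 kcal/mol or less; ranking is possible at B3LYP/def2-SVP for 199 pairs: at B3LYP-D3(BJ)/def2-SVP the ranking comes out the same in 174, opposite in 2, too close to call in 23; the pairs counted for the class include this pair.

If a pair is a new one of this class, no correction is applied: the difference at B3LYP/def2-SVP is taken over at B3LYP-D3(BJ)/def2-SVP, and eight times out of ten that misses by 1.4 kcal/mol or less; of the 199 ranked pairs the ranking survives in 174; a difference changes by 0.7 kcal/mol in the median, a reaction energy on its own shifts by 8.4 kcal/mol: at least twice as much; what is measured is the change of level, not the error of either level.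

Carried over unchanged, this pair's difference would be off by 0.5 kcal/mol, within the 1.4 kcal/mol allowed; the ranking is the same both times: the dimethoxymethyl member lies lower at B3LYP/def2-SVP and at B3LYP-D3(BJ)/def2-SVP.

How often such an estimate holds was counted on some computed cases of the class; for further cases it may hold less often.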